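`N[CH2:7]CC[CH:8]=[O:9]`

Which bonds have to be made and broken among C7, C8, O9 and H7 in `N[CH2:7]CC[CH:8]=[O:9]>>N[CH:7]1CC[CH:8]1[OH:9]`? This step is classed by the bonds that change in it: a carbon-carbon bond forms, a hydrogen-oxygen bond forms, a carbon-hydrogen bond breaks and a carbon-oxygen double bond becomes a single bond; the other members are steps that start from one molecule, taken from two public data sets and computed anew, that share this pattern. Membership goes by the changing bonds and by which of them share an atom, not by what else the molecule bears; the largest member has 10 non-hydrogen atoms.

What is the starting molecule? It is an open chain of four carbon atoms, with an amino group at one end and an aldehyde group at the other. C7 and C8 are the two end carbons of this chain, and two methylene groups lie between them. The molecule has no ring, and C7 and C8 share no bond.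

What sits at the reacting atoms? C7 carries the amino group, H7, a second hydrogen and one of the methylene groups. C8 is the aldehyde carbon: it carries one hydrogen, the other methylene group and the double bond to O9. O9 bears no hydrogen.

Which bonds change between these atoms? C7-H7 breaks. O9-H7 forms at the oxygen. C7-C8 forms between the two end carbons. C8-O9 drops to a single bond.

How are the reacting atoms arranged at the saddle point? C7, C8, O9 and H7 form a ring of four atoms there.

What is new in the product? It holds a four-membered carbon ring, closed by C7-C8 and made up of C7, C8 and the two methylene groups. C7 now bears the amino group and one hydrogen. C8 now bears one hydrogen and a hydroxyl group.

B3LYP-D3(BJ)/def2-SVP for energies, geometries and harmonic frequencies alike, an ideal gas at 298.15 K and 1 atm; in this class one molecule passes through the saddle point, and barriers count from the minimum at the reactant end of the path. A free energy of activation holds more than the electronic barrier: the changes in zero-point energy and thermal enthalpy, and the entropy change times minus the temperature. In free energy the barrier of this step reads 84.2 kcal/mol, in electronic energy 87.2 kcal/mol: they differ by the correction, -3.0 kcal/mol. The class is counted over 96 steps: their median correction is -2.3 kcal/mol, and four in five of them fall between -3.3 kcal/mol and -1.1 kcal/mol; the step told here lies inside that range. Taking 2.3 kcal/mol off the electronic barrier of each of these steps gave the one in free energy to within 1.2 kcal/mol in at least four cases in five: the margin to keep. On this step the rule predicts 84.9 kcal/mol, the calculation finds 84.2 kcal/mol, 0.7 kcal/mol away, inside the margin.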